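Question: which bonds change in the step `C=[CH:8][O:7][CH2:2][O:4]C(C)(C)O>>C=[CH:8][O:4]C(C)(C)O.[O:7]=[CH2:2]`, and where does its barrier stand among the steps of its class?

C8-O4 has to be made, C8-O7 and C2-O4 have to be broken, and C2-O7 rises to a double bond. What is called its class here: steps of two public data sets, computed anew, whose bonds form, break and change in order between the same elements and in the same pattern as this one's.

The reactant, `C=[CH:8][O:7][CH2:2][O:4]C(C)(C)O`, is one neutral open chain with a vinyl group at one end: a terminal methylene carbon double-bonded to C8. C8 carries one hydrogen and a single bond to O7. O7 is an ether oxygen that joins C8 to C2. C2 is a methylene carbon that stands between two oxygens, O7 and O4, and carries two hydrogens beside them. O4 joins C2 to a carbon that bears two methyl groups and a hydroxyl group, and this carbon therefore also stands between two oxygens. The four reacting atoms are bonded in a row, C8 to O7, O7 to C2 and C2 to O4, and the two ends of that row, C8 and O4, are the pair that becomes bonded. As drawn, one molecule gives two, and no other reagent takes part. The vinyl double bond, the two methyl groups and the hydroxyl group appear unchanged on both sides of the arrow, and the hydroxyl hydrogen stays on its oxygen. At the saddle point the reacting atoms form a ring of four atoms. The products are `C=[CH:8][O:4]C(C)(C)O`, which holds the new bond C8-O4, with C8 now bearing O4 in place of O7, and `[O:7]=[CH2:2]`, which is formaldehyde, with C2 double-bonded to O7.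

Gas phase, electronic energies, barriers from the minimum at the reactant end of the path; the geometries come from B3LYP-D3(BJ)/def2-SVP. -1.5 kcal/mol: by so much this step's barrier moves from B3LYP/def2-SVP, 72.6 kcal/mol, to B3LYP-D3(BJ)/def2-SVP, 71.1 kcal/mol. For that change the class's median is -0.7 kcal/mol over 112 steps computed alike; eight of ten lie between -1.5 kcal/mol and -0.1 kcal/mol; this step lies at the lower edge of that span. For a next step of this class computed alike: add the class's median to the barrier at B3LYP/def2-SVP and allow for 0.8 kcal/mol: in eight of ten or more of these steps the sum lay that near the barrier at B3LYP-D3(BJ)/def2-SVP. This step's own sum, 71.9 kcal/mol, misses its barrier at B3LYP-D3(BJ)/def2-SVP by 0.8 kcal/mol: within the allowance; without the median added the miss is 1.5 kcal/mol; this step is itself among the 112 steps counted.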